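The ethoxy member is drawn as `Fc1ccc([C:4]#[N+:2][O-:5])cc1.CCO[C:8]#[CH:7]>>CCO[c:8]1[o:5][n:2][c:4](-c2ccc(F)cc2)[cH:7]1` and the methyl member as `Fc1ccc([C:4]#[N+:2][O-:5])cc1.C[C:8]#[CH:7]>>C[c:8]1[o:5][n:2][c:4](-c2ccc(F)cc2)[cH:7]1`. Taken from left to right as drawn, the one reaction is a 1,3-dipolar cycloaddition of a nitrile oxide to an alkyne and so is the other.

Both reactions start from the same nitrile oxide, `[O-:5][N+:2]#[C:4]c1ccc(F)cc1`. Its fluorophenyl ring sits on C4, and the chain runs C4, N2, O5, with a triple bond between C4 and N2, a formal plus charge on N2 and a formal minus charge on O5. Its partner on the left-hand side is a terminal alkyne in each case, with C7 as the end carbon carrying hydrogen and C8 as the inner carbon: `[CH:7]#[C:8]OCC` in the ethoxy member, `[CH:7]#[C:8]C` in the methyl member. The right-hand side of each reaction holds one molecule, `CCO[c:8]1[cH:7][c:4](-c2ccc(F)cc2)[n:2][o:5]1` for the ethoxy member and `C[c:8]1[cH:7][c:4](-c2ccc(F)cc2)[n:2][o:5]1` for the methyl member, built around a ring of five atoms: O5, N2, C4, C7 and C8. The right-hand side has two bonds that the left-hand side lacks: C4-C7 forms and O5-C8 forms. The triple bonds C4-N2 and C7-C8 are gone as triple bonds, and so are the formal charges on N2 and O5. The one group that is changed is the substituent on C8: ethoxy, attached through its own oxygen, in the ethoxy member, and methyl in the methyl member. On each side it sits directly on C8, an atom whose bonds change; on the right-hand side that puts it on the ring carbon bonded to O5 and C7.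

Two reaction energies within 1.0 kcal/mol of each other are too close to call; otherwise the more negative one is named as the lower; structures are not part of the comparison: reactants and products are those of B3LYP-D3(BJ)/def2-SVP, and so are the harmonic frequencies; a reaction energy is, for both members, the difference between the separate, relaxed molecules of the two sides, left-hand side subtracted from right-hand side; what is compared throughout is the reaction energy at B3LYP-D3(BJ)/def2-SVP in the gas phase; in the free energies the temperature is 298.15 K and each molecule is an ideal gas at 1 atm; two molecules end as one in both reactions: translation and rotation are given up for vibration, a loss of entropy that the free energy counts and the electronic energy does not. For the reaction energy in electronic energy the calculation returns -90.4 kcal/mol for the ethoxy member and -82.0 kcal/mol for the methyl member; the difference comes to 8.4 kcal/mol, and the lower value belongs to the ethoxy member. In free energy the ethoxy member shows a reaction energy of -72.8 kcal/mol, the methyl member one of -65.4 kcal/mol; the difference comes to 7.4 kcal/mol, and the lower value belongs to the ethoxy member. Subtracting the ethoxy member's reaction energy from the methyl member's gives the energy of a formal exchange: the methyl member's reaction forwards, the ethoxy member's backwards. The ethoxy member's reaction energy shifts by +17.6 kcal/mol between electronic energy and free energy; the methyl member's shifts by +16.6 kcal/mol; that takes the difference from +8.4 kcal/mol to +7.4 kcal/mol: a change of 1.0 kcal/mol. From 82 reactions of this class 101 pairs were formed and counted: this change of the kind of energy shifts a reaction energy by 17.8 kcal/mol and the difference within a pair by 0.8 kcal/mol, median sizes; in eight pairs out of ten the difference changes by at most 1.6 kcal/mol; 61 pairs can be ranked in electronic energy, and in free energy the ranking is unchanged in 52, reversed in none and lost, as too close, in 9; this pair is part of that count. Looking ahead to the next pair of this class, the difference in electronic energy serves as the estimate in free energy, to within 1.6 kcal/mol eight times out of ten; the lower member stays the lower in 52 of 61 pairs that can be ranked; the 0.8 kcal/mol of a difference compares with 17.8 kcal/mol for a reaction energy on its own: at least double; the counts compare one setting with the other and give no verdict on the harmonic treatment. This pair: a change of 1.0 kcal/mol in the difference, within the 1.6 kcal/mol that covers eight pairs in ten; in electronic energy as in free energy, the lower reaction energy belongs to the ethoxy member.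

How often such an estimate holds was counted on some computed cases of the class; for further cases it may hold less often.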